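The drawing already shows which groups sit at the reacting atoms: `Cl[C:5]([CH:9]=[CH2:6])=[CH2:3].C[C:1](C)=[CH:4]C(=O)C(F)(F)F>>C[C:1]1(C)[CH2:3][C:5](Cl)=[CH:9][CH2:6][C@H:4]1C(=O)C(F)(F)F`. In the first partner, chlorine stands on C5, which is bonded to the methylene end C3; the other methylene end, C6, is attached to C9, and C9 carries hydrogen alone. In the second partner, C1 bears two methyl groups and C4 bears a trifluoroacetyl group.

Comparing the two sides of the drawing, two new bonds form, C6-C4 and C3-C1, and they close a six-membered ring of C1, C3, C5, C9, C6 and C4. Of the drawn double bonds, C5-C3, C6-C9 and C4-C1 each drop to a single bond, while C9-C5 rises to a double bond. C1 ends up holding both methyl groups, and C4 becomes a stereocentre. The step drawn here, read from left to right, is a Diels-Alder reaction. The transition state is exo, and its reacting atoms form a ring of six atoms.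

How high is this saddle point? And how far does the figure depend on the kind of energy quoted? All the numbers below belong to one and the same structure. Unless something else is named, barriers are counted from the separated molecules and given in electronic energy, in the gas phase, at ωB97M-V/def2-TZVP//B3LYP-D3(BJ)/def2-SVP. On this footing, the calculation arrives at a barrier of 19.5 kcal/mol at ωB97M-V/def2-TZVP//B3LYP-D3(BJ)/def2-SVP in the gas phase, in electronic energy, above the separated molecules.

Zero-point energy is the vibrational energy that a molecule keeps even in its lowest vibrational state. With that term included, the step has a barrier of 21.4 kcal/mol at ωB97M-V/def2-TZVP//B3LYP-D3(BJ)/def2-SVP in the gas phase, in electronic energy with zero-point energy, above the separated molecules.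

Enthalpy is the next kind of energy, and the calculation reaches a barrier of 20.4 kcal/mol at ωB97M-V/def2-TZVP//B3LYP-D3(BJ)/def2-SVP in the gas phase, in enthalpy, above the separated molecules. Read as a shift, the barrier, counted from the separated molecules, moves by 0.9 kcal/mol when enthalpy takes the place of electronic energy at B3LYP-D3(BJ)/def2-SVP in the gas phase: the two values count as about the same.

Free energy comes next, in its harmonic form, and the step now shows a barrier of 36.0 kcal/mol at ωB97M-V/def2-TZVP//B3LYP-D3(BJ)/def2-SVP in the gas phase, in free energy (harmonic, 1 atm), above the separated molecules. Expressed as a shift, the barrier, counted from the separated molecules, rises by 16.5 kcal/mol when free energy (harmonic, 1 atm) takes the place of electronic energy at B3LYP-D3(BJ)/def2-SVP in the gas phase.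

What does the treatment of low modes do to this figure? The answer is a barrier of 36.2 kcal/mol at ωB97M-V/def2-TZVP//B3LYP-D3(BJ)/def2-SVP in the gas phase, in free energy (low modes after Grimme, 1 atm), above the separated molecules.

There remains the standard state. Its change turns the harmonic figure into a barrier of 34.1 kcal/mol at ωB97M-V/def2-TZVP//B3LYP-D3(BJ)/def2-SVP in the gas phase, in free energy (harmonic, 1 M), above the separated molecules. With the low modes treated as before, the same change yields a barrier of 34.3 kcal/mol at ωB97M-V/def2-TZVP//B3LYP-D3(BJ)/def2-SVP in the gas phase, in free energy (low modes after Grimme, 1 M), above the separated molecules.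

Where does the step lead? The path has a reaction energy of -33.2 kcal/mol at B3LYP-D3(BJ)/def2-SVP in the gas phase, in electronic energy, between the minima at the two ends of the path. The step shows a reaction energy of -38.4 kcal/mol at ωB97M-V/def2-TZVP//B3LYP-D3(BJ)/def2-SVP in the gas phase, in electronic energy, between the minima at the two ends of the path.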